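Let us start with what the forecaster can see: the structures, the bonds that change and the question put to it. What it cannot see is any number from the calculation. We write the step on the board as drawn: `C1COC([C:6](=[CH2:4])[CH2:9][S:7][C:1]#[N:5])O1>>C1COC([C:6]([CH2:4][N:5]=[C:1]=[S:7])=[CH2:9])O1`. As drawn, from left to right, this step is a [3,3]-sigmatropic rearrangement of an allylic cyanate or thiocyanate to an isocyanate or isothiocyanate.

Let us read the drawing slowly. On the left, S7 sits on the methylene carbon C9 and also carries C1, and C1 is triply bonded to N5. C9 hangs on C6, and C6 is double-bonded to the terminal carbon C4. C6 also bears a five-membered ring with two oxygen atoms. On the right, N5 sits on C4, and C1 stands between N5 and S7 in a cumulated group. So N5-C4 forms and S7-C9 breaks. C6-C4 drops to a single bond, while C9-C6 and C1-S7 each rise to a double bond. The triple bond N5-C1 becomes a double bond. At the transition state, the reacting atoms C4, C6, C9, S7, C1 and N5 form a ring of six atoms.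

Now we stay with the forecaster and keep the numbers covered. The forecaster reasoned that the ring group on C6 was neither a strong donor nor a strong acceptor toward the alkene. It expected that group to neither speed nor hinder the shift by much. The barrier should then sit close to that of the parent without the group. The forecaster reasoned that the sulfur-carbon bond would be long and soft and would stretch beyond its normal length at the transition state. It reasoned that the forming nitrogen-carbon bond would be the shorter of the two because of its first-row atom. The forecaster judged that bond breaking and bond making would be comparable in progress. It concluded that the transition state would be central.

Now we uncover the calculation and begin with the bond that breaks. The optimised structures have S7-C9 at 1.87 Å at the reactant end of the path and S7-C9 at 2.61 Å at the transition state. The forecast of 2.45 Å for S7-C9 came out 0.16 Å too short.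

We turn to the bond that forms. The optimised saddle structure has N5-C4 at 2.14 Å. On this distance, the forecast of 2.15 Å for N5-C4 came out 0.01 Å too long, which counts as a hit. The product structure has N5-C4 at 1.44 Å at the product end of the path.

How far have the bonds come? The charges are IAO charges and the bond orders are of Wiberg's kind, in the IAO basis, at B3LYP-D3(BJ)/def2-SVP. The two bonds that form and break stand with N5-C4 with a bond order of 0.31 at the transition state and S7-C9 with a bond order of 0.32. Around the ring the calculation has C1-S7 with a bond order of 1.52 and N5-C1 with a bond order of 2.40. The carbon skeleton has C9-C6 with a bond order of 1.51 and C6-C4 with a bond order of 1.41. N5-C4 has covered 31% of the way to its product bond order, and S7-C9 has covered 66% of the way to its product bond order. Bond breaking is thus further ahead of bond making than the forecaster expected with its guess of comparable progress. On average the two forming and breaking bonds stand at 49% of their change in bond order. As to the look of the transition state, the blind forecast that the transition state would be central holds: the transition state is central. Along the path N5-C4 lags behind S7-C9, and the path runs in one stage.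

Charges go on the board in pairs. For sulfur we write S7 with a charge of 0.24 e at the reactant end of the path beside S7 with a charge of -0.01 e at the transition state. For nitrogen we write N5 with a charge of -0.23 e at the reactant end of the path beside N5 with a charge of -0.30 e at the transition state. The carbon that lets go of sulfur has C9 with a charge of -0.30 e at the reactant end of the path beside C9 with a charge of -0.21 e at the transition state. The carbon that takes up nitrogen has C4 with a charge of -0.27 e at the reactant end of the path beside C4 with a charge of -0.14 e at the transition state.

Now the energies. What follows is electronic energy at M06-2X/def2-TZVP on geometries from B3LYP-D3(BJ)/def2-SVP in the gas phase, with each barrier counted from the minimum at the reactant end of the path, wherever nothing else is named. The step as a whole comes with a reaction energy of -4.8 kcal/mol at M06-2X/def2-TZVP//B3LYP-D3(BJ)/def2-SVP in the gas phase, in electronic energy, between the minima at the two ends of the path.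

What does a continuum medium do to the climb? At B3LYP-D3(BJ)/def2-SVP, in electronic energy, a conductor-like polarizable continuum model of acetonitrile in place of the gas phase moves the barrier, counted from the reactant at its lowest located minimum, by 1.0 kcal/mol: the two values count as about the same. With the other model of the same solvent, at B3LYP-D3(BJ)/def2-SVP, in electronic energy, the SMD (solvation model based on density) continuum model of acetonitrile in place of the gas phase moves the barrier, counted from the reactant at its lowest located minimum, by 0.1 kcal/mol: the two values count as about the same.

Last comes the height of the barrier itself, across the functionals and basis sets. On the geometries optimised at B3LYP-D3(BJ)/def2-SVP, the saddle point's and those of the minima on both sides, the barrier in electronic energy above the minimum at the reactant end of the path in the gas phase comes to 18.2 kcal/mol at B3LYP-D3(BJ)/def2-SVP, 17.4 kcal/mol at B3LYP-D3(BJ)/6-31G(d), 25.5 kcal/mol at M06-2X/6-31G(d), 25.3 kcal/mol at ωB97X-D/def2-SVP and 26.8 kcal/mol at M06-2X/def2-TZVP. The blind forecast of 27.0 kcal/mol for the barrier in electronic energy above the minimum at the reactant end of the path at M06-2X/def2-TZVP//B3LYP-D3(BJ)/def2-SVP in the gas phase came out 0.2 kcal/mol too high, which counts as a hit.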